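`C[N:1]([NH2:3])[NH:2][CH:7](C)[CH:9]=O`

The bonds that change here lie in a ring of five atoms: N3, N1, N2, C7 and C9. Read the starting material `C[N:1]([NH2:3])[NH:2][CH:7](C)[CH:9]=O` with that ring in mind. N1 carries a methyl group and the amino nitrogen N3. N1 is also joined to N2, N2 is joined to C7, and C7 bears a methyl group and the aldehyde carbon C9. The chain from N3 round to C9 is therefore four bonds long, and a link between its two ends closes the ring.

The whole change is `C[N:1]([NH2:3])[NH:2][CH:7](C)[CH:9]=O>>C/[N:1]=[NH+:2]/[CH-:7]C.O=[CH:9][NH2:3]`. On the product side the amino nitrogen sits on the aldehyde carbon, giving formamide, `[NH2:3][CH:9]=O`. What remains is `C[CH-:7]/[NH+:2]=[N:1]/C`, drawn with a positive charge on N2 and a negative charge on C7. Three things have to happen. N3-C9 forms. N1-N3 breaks. C7-C9 breaks. In effect the amino group walks from nitrogen to carbon and takes the formyl carbon away with it.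

A bench chemist reading this scheme has a few plain questions. How high is the hill? Where on the way does its top lie? Does the formyl carbon let go of C7 while the amino group is arriving, or only once it has arrived? And is there a resting place on the way?

Some conventions are needed to begin with: what follows is electronic energy at B3LYP-D3(BJ)/def2-SVP in the gas phase wherever nothing else is named, with each barrier counted from the minimum at the reactant end of the path. Also, by bond order is meant the Wiberg bond order in the IAO basis, by charge the IAO charge.

On the resting place, the path runs in one stage. The top of the hill is the place to look next, and there the thing to watch is the carbon C9, which is bound to its old neighbour C7 and meets its new neighbour N3. The calculation places it as follows: 44% into the stretch of the path in which the bonds change, the electronic energy at B3LYP-D3(BJ)/def2-SVP in the gas phase stands at 28.5 kcal/mol above the minimum at the reactant end of the path; N3-C9 is 1.54 Å long (bond order 0.84), C7-C9 is 1.63 Å long (0.82), N1-N3 is 1.93 Å long (0.52).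

The height itself comes out as a 28.5 kcal/mol barrier in electronic energy above the minimum at the reactant end of the path at B3LYP-D3(BJ)/def2-SVP in the gas phase. A second functional on the same geometries gives a 30.5 kcal/mol barrier in electronic energy above the minimum at the reactant end of the path at ωB97M-V/def2-TZVP//B3LYP-D3(BJ)/def2-SVP in the gas phase. As to where this top stands among the bond changes, judged by how far the bond changes have come, the transition state is central.

Now the question about the formyl carbon and its two partners. By the calculation, along the path N3-C9 changes before C7-C9. The nitrogen-nitrogen bond can be set against the same carbon-carbon bond, and along the path C7-C9 lags behind N1-N3.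

What is left is the far end of the path, where the two fragments are to be inspected as separate pieces. The things to look at are the distance between C7 and C9, the distance between the two nitrogens that were once joined, and the character of the new amide link. At that end the calculation finds that 100% into the stretch of the path in which the bonds change, the electronic energy at B3LYP-D3(BJ)/def2-SVP in the gas phase stands at 2.8 kcal/mol above the minimum at the reactant end of the path; N3-C9 is 1.36 Å long (bond order 1.24), C7-C9 is 2.39 Å long (0.09), N1-N3 is 2.63 Å long (0.03).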